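Bonds to make in `CO[C:7]([CH:2]=[CH2:4])=[CH2:1].C[C:6](C=O)=[CH2:9]>>CO[C:7]1=[CH:2][CH2:4][CH2:9][C@:6](C)(C=O)[CH2:1]1`: C4-C9 and C1-C6. The drawing has no pair of atoms that comes apart entirely. What remains is a reshuffling of double bonds. C4-C2, C7-C1 and C9-C6 each drop to a single bond, and C2-C7 rises to a double bond. As drawn, from left to right, this step is a Diels-Alder reaction. The methoxy group stays on C7, the methyl and formyl groups stay on C6, and the product's six-membered ring runs through C1, C2, C4, C9, C6 and C7.

Note for later: the saddle point has its reacting atoms in a ring of six atoms, and it is exo, with the formyl group s-cis to the reacting C9-C6 double bond. It was optimised at B3LYP-D3(BJ)/def2-SVP, and so were the minima on both sides. Every other level here is a single point on those structures. Open questions: how high is the barrier at the geometry's own level, what do the other levels give for this saddle point, and what does the dispersion term contribute?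

The setting, unless another is named: electronic energy, B3LYP-D3(BJ)/def2-SVP, the gas phase, with a barrier measured from the separated molecules.

The starting number is a barrier that comes to 13.8 kcal/mol above the separated molecules, in electronic energy at B3LYP-D3(BJ)/def2-SVP in the gas phase. Next on my list, the calculation has a barrier that comes to 23.6 kcal/mol above the separated molecules, in electronic energy at B3LYP/def2-SVP//B3LYP-D3(BJ)/def2-SVP in the gas phase. Changing both functional and basis set brings a barrier that comes to 14.4 kcal/mol above the separated molecules, in electronic energy at PBE0-D3(BJ)/def2-TZVP//B3LYP-D3(BJ)/def2-SVP in the gas phase.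

Now the reaction energies, taken in the same sequence of levels. The geometry's own level has a -42.0 kcal/mol reaction energy between the separate, relaxed molecules of the two sides, in electronic energy at B3LYP-D3(BJ)/def2-SVP in the gas phase. The next entry is a -33.4 kcal/mol reaction energy between the separate, relaxed molecules of the two sides, in electronic energy at B3LYP/def2-SVP//B3LYP-D3(BJ)/def2-SVP in the gas phase. The third entry is a -45.9 kcal/mol reaction energy between the separate, relaxed molecules of the two sides, in electronic energy at PBE0-D3(BJ)/def2-TZVP//B3LYP-D3(BJ)/def2-SVP in the gas phase.

Then the shifts in the barrier, again in that sequence. What does the dispersion term do here? At B3LYP-D3(BJ)/def2-SVP, in electronic energy, the D3(BJ) dispersion term lowers the barrier, counted from the separated molecules, by 9.8 kcal/mol. And the remaining level? In electronic energy in the gas phase, the change from B3LYP-D3(BJ)/def2-SVP to PBE0-D3(BJ)/def2-TZVP//B3LYP-D3(BJ)/def2-SVP moves the barrier, counted from the separated molecules, by 0.6 kcal/mol: the two values count as about the same.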